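The problem as set: take `C=[C:4]([N:2](C)C)[CH:6](O)[C:9]#N>>C=[C:4]=[CH:6]O.C[N:2](C)[C:9]#N`. How high is the barrier above the reactant, and what are the lengths of N2-C9, C6-C9 and N2-C4 at the transition state? Give the answer in the following convention. Bond orders (Wiberg, IAO basis) and IAO charges are ours, at B3LYP-D3(BJ)/def2-SVP on the geometries of the RGD1 data set. The saddle point and the energies are that set's own: electronic energies at B3LYP-D3/TZVP in the gas phase, each side as the set optimised it, each molecule on its own. The set assigned the saddle point to this reaction with a trained classifier, and it reports no path followed from it at a DFT level.

I read the structures before anything else. In the reactant, N2 carries two methyl groups and is bonded to C4, the inner carbon of a terminal alkene. C4 is also bonded to C6, which carries the hydroxyl group and the cyano carbon C9. In the products, N2 is bonded to C9, and C4 and C6 share a double bond inside an allene. I commit to the list: N2-C9 forms, C6-C9 breaks, N2-C4 breaks. The reacting atoms N2, C4, C6 and C9 form a ring of four atoms at the transition state.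

What would the structures alone suggest? The forecaster reasoned that two sigma bonds are given up for one sigma bond and one pi bond in a tight four-centre arrangement. It reasoned that the bond from N2 to the alkene carbon is strong and that the allene is costly, so the barrier should be very high. The forecaster thought that attack of the nitrogen lone pair on the cyano carbon could ease this somewhat. The forecaster pictured the cyano group bridging, so C6-C9 should be strongly stretched. It expected N2-C4 to be clearly elongated too, though it might be the less stretched of the two.

Now the energies. The saddle point stands at a 79.6 kcal/mol barrier above the reactant. The blind forecast of 85.0 kcal/mol for the barrier lies 5.4 kcal/mol over the calculated value. The two sides differ by a reaction energy of 32.7 kcal/mol. For the way back I note a reverse barrier above the separate products that comes to 46.9 kcal/mol.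

Next the geometry. The optimised saddle point has N2-C9 at 1.47 Å and C6-C9 at 1.71 Å and N2-C4 at 2.15 Å at the transition state. On the bond to the cyano carbon: the forecast of 2.10 Å for C6-C9 is 0.39 Å longer than the calculated value. For the departing nitrogen, the forecast of 1.95 Å for N2-C4 is 0.20 Å shorter than the calculated value. How do the two breaking bonds compare in bond order? In the calculation, the bond order of N2-C4 at the transition state, 0.35, is smaller than that of C6-C9, 0.64.

Answer: a barrier of 79.6 kcal/mol above the reactant at B3LYP-D3/TZVP; N2-C9 at 1.47 Å and C6-C9 at 1.71 Å and N2-C4 at 2.15 Å at the transition state.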